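Look with me at the four reacting carbons in `N1[C@H:3]2[C@@H:7]1[C@H:4]1N[C@@H:8]21>>N1[CH:3]=[CH:8]N[CH:4]=[CH:7]1`: C3, C4, C7 and C8 each carry one hydrogen and one nitrogen. In this step, as in every member of its class, two carbon-carbon bonds break and two carbon-carbon single bonds become double bonds; the members are steps that start from one molecule, all from two public data sets and recomputed here. For the class it counts which bonds change and which of them share an atom, nothing else in the molecule; no member has more than 10 non-hydrogen atoms. What is the reactant? You see a closed carbon ring of C3, C7, C4 and C8 with two nitrogen bridges on it. One nitrogen is bonded to C3 and C7 and closes a three-membered ring with them; the other is bonded to C4 and C8 and closes a second three-membered ring. Each nitrogen carries one hydrogen. Which bonds go? C3-C7 breaks and C4-C8 breaks: these are the two carbon-carbon bonds that the nitrogens bridge. Which bonds change order? C3-C8 rises to a double bond, and C7-C4 rises to a double bond. At the saddle point the reacting atoms form a ring of four atoms. What do you get? The product is one six-membered ring with the two nitrogens opposite each other, and each reacting carbon now bears a double bond to its carbon partner. The two barriers told here count from the minimum at the reactant end of the path; in this class one molecule passes through the saddle point; all at B3LYP-D3(BJ)/def2-SVP in the gas phase, the geometries and harmonic frequencies too. Zero-point energy is what a molecule's vibrations keep at absolute zero; a barrier takes in its change from starting point to saddle point. This step has an electronic barrier of 48.6 kcal/mol; with zero-point energy it stands at 46.4 kcal/mol: a correction of -2.2 kcal/mol. The class is counted over 63 steps: their median correction is -3.1 kcal/mol, and four in five of them fall between -4.4 kcal/mol and -2.0 kcal/mol; the step told here lies inside that range. With 3.1 kcal/mol taken off, the electronic barrier met the barrier with zero-point energy within 1.3 kcal/mol in at least four of five counted steps; the same serves for a further step of the class. 48.6 kcal/mol less 3.1 kcal/mol leaves 45.5 kcal/mol; computed: 46.4 kcal/mol; the gap, 0.9 kcal/mol, lies inside the margin.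

How often such an estimate holds was counted on some computed cases of the class; for further cases it may hold less often.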